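The forecaster could see the drawn structures and the list of bonds that change, and it could see no energy, no distance and no bond order. The reaction on the page is this: `[C@@H]1([C@]([NH+:3]2CCCC2)([O-:4])OCC(F)(F)F)C=CCn2n1c(=O)n(CS)c2=O.[c:6]1(=[O:7])cccc[nH:1]1>>SCn1c(=O)n2[C@@H](C=CCn2c1=O)[C@]([N:3]1CCCC1)([OH:4])OCC(F)(F)F.c1[n:1][c:6]([OH:7])ccc1`. In the reactant, one carbon carries O4, with a formal negative charge, and N3, with a formal positive charge, and N3 holds H3. The pyridone holds H1 on N1 and has O7 as its carbonyl oxygen. Two bonds form, O4-H1 and H3-O7, and two break, N3-H3 and N1-H1.

What happens here is a proton relay through 2-pyridone that turns a zwitterionic tetrahedral adduct into the neutral form.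

The forecaster reasoned that the separated charges would be very costly in the gas phase. It reasoned that the reactant would therefore be a high-energy species and that the step would be strongly downhill. The forecaster argued that such a transfer would keep the barrier down, and that zero-point loss in the stretches of the transferring hydrogens would flatten the free energy profile further.

For the two lengths, the forecaster pictured O4 as the driving force. It reasoned that H1 should be largely delivered to O4 at the saddle point, with O4-H1 only modestly longer than a normal hydroxyl bond. The forecaster expected the other transfer to be the less advanced one, with O7 pulling on H3 as charge built on the pyridone. It thought N3-H3 should be stretched only moderately beyond its normal length, since the remaining ion pair would collapse downhill beyond the transition state.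

Now the calculation. The scale is gas-phase free energy (298 K, 1 atm, low modes after Grimme), from the path's first minimum; in that minimum the molecules form one complex. OrbMol v2 (a neural network potential) produced both energies and geometries.

For the step as a whole, the calculation puts a reaction energy of -0.2 kcal/mol, between the path's two minima, the products lying together as one complex. At this level, and between these minima, the step is less downhill than the forecaster expected. To react, the partners face a 2.4 kcal/mol barrier. The blind forecast of 2.5 kcal/mol for the barrier lies 0.1 kcal/mol over the calculated value. A single conformer and arrangement of the partners was followed, and a lower one may exist.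

Then the geometry. The bond orders are of Wiberg's kind, computed with GFN2-xTB.

Take the new bond O4-H1. The optimised structures show O4-H1 of length 1.00 Å at the end of the path, beside O4-H1 at 1.20 Å in the transition state. The guess of 1.15 Å for O4-H1 is 0.05 Å shorter than the calculated value. The same bond carries a bond order of 0.44 for O4-H1.

On the pyridone, N1-H1 is the bond that breaks. Computed, it shows N1-H1 at 1.04 Å at the path's reactant end, beside an N1-H1 separation of 1.29 Å in the transition structure. The bond carries a bond order of 0.43 for N1-H1.

At O7 the new bond is H3-O7. It appears with H3-O7 of length 1.00 Å at the path's end, beside H3-O7 measuring 1.28 Å at the saddle. Here the calculation reports a bond order of 0.37 for H3-O7, and next to it stands a bond order of 1.31 for O7-C6.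

The remaining bond is N3-H3, which breaks at the positively charged nitrogen. It carries a bond order of 0.51 for N3-H3. Its lengths are an N3-H3 distance of 1.05 Å in the path's first minimum and an N3-H3 distance of 1.21 Å in the transition structure. The forecast of 1.15 Å for N3-H3 is 0.06 Å shorter than the calculated value. The potential approximates ωB97M-V/def2-TZVPD. A correction fitted to DFT on steps of this kind lowered the energy of the saddle point by three tenths of a kcal/mol.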